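Read from the structures as drawn, the diene `N#C/[CH:9]=[CH:3]/[CH:1]=[CH2:6]` carries a cyano group on C9 and ends in an unsubstituted methylene carbon, C6. The alkene `CO/[CH:8]=[CH:2]/C#N` bears a methoxy group on C8 and a cyano group on C2. In the product `CO[C@@H:8]1[C@H:9](C#N)[CH:3]=[CH:1][CH2:6][C@H:2]1C#N` two bonds are new: C6-C2 forms and C9-C8 forms, so a six-membered carbocycle closes. Within it C1-C3 rises to a double bond, while C6-C1, C3-C9 and C2-C8 each drop to a single bond. The methoxy-bearing C8 ends up flanked by the two cyano-bearing carbons C9 and C2. At the transition state the reacting atoms form a ring of six atoms, and its shape is exo.

From these structures alone the forecaster reasoned that the cyano group on the diene would weaken its ability to donate. It thought that the methoxy group would somewhat deactivate the push-pull alkene, and that the diene would have to pay for reaching its s-cis arrangement. The barrier was therefore expected to lie a little above that of an unsubstituted cycloaddition. For the reaction energy the forecaster argued that turning two pi bonds into two sigma bonds should release much energy. It reasoned that conjugation would be given up on both sides, and that this loss should temper the release.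

A height for the saddle point needs a convention, and what follows is electronic energy at ωB97M-V/def2-TZVP on geometries from B3LYP-D3(BJ)/def2-SVP in the gas phase wherever nothing else is named, with each barrier counted from the separated molecules. In that convention the calculation gives a barrier in electronic energy above the separated molecules at ωB97M-V/def2-TZVP//B3LYP-D3(BJ)/def2-SVP in the gas phase that comes to 21.3 kcal/mol. On the barrier, the blind forecast of 23.0 kcal/mol for the barrier in electronic energy above the separated molecules at ωB97M-V/def2-TZVP//B3LYP-D3(BJ)/def2-SVP in the gas phase was 1.7 kcal/mol too high, which counts as a hit. The ring closure itself comes with a -36.7 kcal/mol reaction energy in electronic energy between the separate, relaxed molecules of the two sides at ωB97M-V/def2-TZVP//B3LYP-D3(BJ)/def2-SVP in the gas phase. The blind forecast of -34.0 kcal/mol for the reaction energy in electronic energy between the separate, relaxed molecules of the two sides at ωB97M-V/def2-TZVP//B3LYP-D3(BJ)/def2-SVP in the gas phase was 2.7 kcal/mol too high.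

The same saddle point can be quoted with other numbers when only the level of theory is exchanged: the barrier in electronic energy above the separated molecules in the gas phase, always with the saddle point and the minima on both sides as optimised at B3LYP-D3(BJ)/def2-SVP, comes to 16.0 kcal/mol at B3LYP-D3(BJ)/def2-SVP, 17.9 kcal/mol at M06-2X/6-31G(d), 20.6 kcal/mol at M06-2X/def2-TZVP, 19.5 kcal/mol at ωB97X-D/def2-SVP and 21.3 kcal/mol at ωB97M-V/def2-TZVP. Referred to the level of the geometries, going from B3LYP-D3(BJ)/def2-SVP to M06-2X/6-31G(d)//B3LYP-D3(BJ)/def2-SVP, in electronic energy in the gas phase, raises the barrier, counted from the separated molecules, by 1.9 kcal/mol. With the triple-zeta basis, going from B3LYP-D3(BJ)/def2-SVP to M06-2X/def2-TZVP//B3LYP-D3(BJ)/def2-SVP, in electronic energy in the gas phase, raises the barrier, counted from the separated molecules, by 4.6 kcal/mol. For the third alternative, going from B3LYP-D3(BJ)/def2-SVP to ωB97X-D/def2-SVP//B3LYP-D3(BJ)/def2-SVP, in electronic energy in the gas phase, raises the barrier, counted from the separated molecules, by 3.5 kcal/mol.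

The medium is the remaining variable for which values exist. For toluene, going from the gas phase to a conductor-like polarizable continuum model of toluene at B3LYP-D3(BJ)/def2-SVP, in electronic energy, moves the barrier, counted from the separated molecules, by 0.9 kcal/mol, which counts as about the same, whereas going from the gas phase to the SMD (solvation model based on density) continuum model of toluene at B3LYP-D3(BJ)/def2-SVP, in electronic energy, raises the barrier, counted from the separated molecules, by 1.4 kcal/mol. For acetonitrile, going from the gas phase to a conductor-like polarizable continuum model of acetonitrile at B3LYP-D3(BJ)/def2-SVP, in electronic energy, raises the barrier, counted from the separated molecules, by 1.7 kcal/mol, and going from the gas phase to the SMD (solvation model based on density) continuum model of acetonitrile at B3LYP-D3(BJ)/def2-SVP, in electronic energy, raises the barrier, counted from the separated molecules, by 1.2 kcal/mol.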